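We begin at the reactant end of the path, with the two molecules on the board exactly as drawn. The whole step reads `c1ccc([N-:6][N+:3]#[CH:1])cc1.CCS(=O)(=O)[C:4]#[N:5]>>CCS(=O)(=O)[c:4]1[n:6](-c2ccccc2)[n:3][cH:1][n:5]1`. On the left stands `c1ccc([N-:6][N+:3]#[CH:1])cc1`, a chain of C1, N3 and N6. C1 carries a hydrogen and is joined to N3 by a triple bond; N3 bears a formal positive charge; N6 bears a formal negative charge and carries a phenyl group. Beside it stands `CCS(=O)(=O)[C:4]#[N:5]`. Here C4 is the carbon of the cyano group and N5 its nitrogen, and C4 is also bonded to a sulfur that carries two oxygens and an ethyl group. The step drawn here, read from left to right, is a 1,3-dipolar cycloaddition of a nitrile imine to a cyano group.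

Now we read the right-hand side. The product `CCS(=O)(=O)[c:4]1[n:5][cH:1][n:3][n:6]1-c1ccccc1` holds a five-membered ring of three nitrogens and two carbons. Two bonds form to close it, C1-N5 and N6-C4, so each end of the chain ends up bonded to one end of the cyano group. The phenyl group stays on N6, the sulfonyl group stays on C4, and the hydrogen stays on C1. N3 ends as a ring nitrogen bonded to C1 and N6, and N5 as a ring nitrogen bonded to C1 and C4. C1-N3 and N5-C4 are drawn as triple bonds on the left and as ring bonds on the right.

Three matters stay open on the board: where the transition state lies, how far the bond changes have come there, and how high it stands. We settle our terms first. What follows is electronic energy at B3LYP-D3(BJ)/def2-SVP in the gas phase, with each barrier counted from the complex of the two partners, wherever nothing else is named. By bond order is meant the Wiberg bond order in the IAO basis, by charge the IAO charge.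

We walk the path from here. Along the path the bonds change in one stage. Watch the atom pairs C1 with N5 and N6 with C4. The point at 26% of the stretch of the path in which the bonds change has an electronic energy at B3LYP-D3(BJ)/def2-SVP in the gas phase of 5.7 kcal/mol above the complex of the two partners, with 2.33 Å for C1-N5 (bond order 0.18), 2.22 Å for N6-C4 (0.21).

Where does the transition state lie? The transition state lies at 29% of the stretch of the path in which the bonds change.

How far have the bond changes come there? Judged by how far the bond changes have come at the transition state, 16% on average (under 40% early, over 60% late), the transition state is early; the per cent of the stretch says where it lies on the way, which is another measure.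

How high does the path stand there? The climb comes out as a barrier of 5.8 kcal/mol in electronic energy above the complex of the two partners at B3LYP-D3(BJ)/def2-SVP in the gas phase. Beside it the calculation places a barrier of 7.8 kcal/mol in electronic energy above the complex of the two partners at ωB97M-V/def2-TZVP//B3LYP-D3(BJ)/def2-SVP in the gas phase.

Now we look at C1-N5 and N6-C4 again, the two bonds that close the ring. The point at 99% of the stretch of the path in which the bonds change has an electronic energy at B3LYP-D3(BJ)/def2-SVP in the gas phase of 65.5 kcal/mol below the complex of the two partners, with 1.38 Å for C1-N5 (bond order 1.26), 1.45 Å for N6-C4 (1.18). At 99% of that stretch the path is not yet at its end: the energy there lies 16.5 kcal/mol above the minimum at the product end of the path. The calculation gives a reaction energy that comes to -82.0 kcal/mol in electronic energy between the minima at the two ends of the path at B3LYP-D3(BJ)/def2-SVP in the gas phase.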